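I take the step as drawn: `c1cccc2nc([c:6]([Cl:1])nc12)-c1c2c(ccc(Br)c2)n(c1)C(C)C.c1[c:3](ccc(c1)F)[O-:5]>>C(C)(n1cc(-c2[c:6](nc3ccccc3n2)[O:5][c:3]2ccc(F)cc2)c2c1ccc(c2)Br)C.[Cl-:1]`. The forecaster reasoned that C6 should be strongly activated by the ring nitrogen next to it. It reasoned that the second ring nitrogen and the fused benzo ring should help to absorb the negative charge. As drawn, the step is an attack of an anionic nucleophile at an aromatic carbon that carries a halogen. The substrate carries chlorine on C6. The 4-fluorophenoxide carries its negative charge on O5. Two bonds change as drawn: C6-O5 forms and C6-Cl1 breaks.

Now the counterweights. The forecaster judged that the neighbouring indolyl group would donate into the ring. It judged that the delocalized phenoxide would be only moderately reactive. The forecaster reasoned that chloride should be a good leaving group, and that a single transition state should result, with at most a very shallow adduct. The forecaster argued that the two partners should be well bound to each other in the gas phase. It reasoned that part of this binding would have to be given up at the saddle point, and that this loss should fix the height of the barrier. The forecaster expected the forming C6-O5 bond to be clearly longer than a normal aryl ether bond. It expected C6-Cl1 to be moderately stretched beyond its usual length.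

I turn to the calculation. The neural network potential OrbMol v2 gave energies and geometries. The scale is gas-phase electronic energy, from the complex of both partners. The charges and the Wiberg bond orders are from GFN2-xTB.

What is the barrier? The calculation yields a barrier that comes to 11.7 kcal/mol. The blind guess of 14.0 kcal/mol for the barrier came out 2.3 kcal/mol too high. The start is one located arrangement of the partners, in one conformer, which need not be the lowest.

I commit to that and take the overall energy next. This step has a reaction energy of -29.6 kcal/mol from the first minimum to the last, with the products still together as one complex.

What does the saddle point look like? I read the bonds there, one by one. The computed structure has a C6-O5 bond order of 0.52 at the saddle point, a C6-Cl1 bond order of 0.84 and a C3-O5 bond order of 1.17.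

Where does the charge go? The substrate has taken up electron density at the transition state. The 4-fluorophenoxide has given up electron density at the saddle point.

Now the lengths, beginning with the new bond. The product shows C6-O5 of length 1.36 Å at the product end of the path. The saddle point shows C6-O5 measuring 1.74 Å at the saddle point. The guess of 1.90 Å for C6-O5 lay 0.16 Å too long.

One bond remains. The reactant shows C6-Cl1 at 1.74 Å at the path's start. The saddle point has C6-Cl1 at 1.83 Å at the saddle. The forecast of 2.10 Å for C6-Cl1 came out 0.27 Å too long. The potential was fitted to ωB97M-V/def2-TZVPD. To match DFT on like steps, the energy of the saddle point was lowered by three tenths of a kcal/mol.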